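Look at the reactant, `[CH:4]#[C:1][C@H:2]([O:6][S:8]C)C(=O)OC(C)(C)C`, and read off what sits around the reacting atoms. C2 carries a hydrogen and three groups: the tert-butyl ester, the alkyne through C1, and O6. O6 is bonded to S8, and S8 carries a methyl group. C1 is joined to C4 by a triple bond, and C4 is the terminal carbon of the alkyne, with its hydrogen. Now look at the product, `C[S@@:8](=[O:6])[CH:4]=[C:1]=[CH:2]C(=O)OC(C)(C)C`. S8 sits on C4 and keeps its methyl group, O6 is bonded to S8 alone, and C2, C1 and C4 form a chain of two cumulated double bonds, with the ester group still on C2.

Which bonds have to change? The new bond C4-S8 forms and C2-O6 breaks. C1-C2 rises to a double bond, O6-S8 gains double-bond character, and the triple bond C4-C1 becomes a double bond. At the transition state the reacting atoms C2, O6, S8, C4 and C1 form a ring of five atoms, with the ester carbonyl group s-trans to the forming C1-C2 double bond.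

What would you expect from these structures alone? The forecaster reasoned that the bond changes were coupled through the ring, so the step should run in one stage. It reasoned that the strong new sulfur-oxygen double bond would make the step clearly exothermic, so the transition state should come early. The forecaster argued that a large, soft sulfur could bond from a long distance, so C2-O6 should change before C4-S8. The forecaster reasoned that the ester group on C2 would stabilise negative character as the oxygen left, and it guessed a figure for the electronic barrier.

Now you can follow the reaction from the reactant end, and two conventions come along. What follows is electronic energy at B3LYP-D3(BJ)/def2-SVP in the gas phase wherever nothing else is named, with each barrier counted from the minimum at the reactant end of the path. Bond orders are Wiberg bond orders in the IAO basis and charges are IAO charges.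

What is there to look at in the molecule? You watch the gap between C4 and S8, and the bond between C2 and O6. 2% into the stretch of the path in which the bonds change, the electronic energy at B3LYP-D3(BJ)/def2-SVP in the gas phase stands at 9.4 kcal/mol above the minimum at the reactant end of the path; C4-S8 is 3.02 Å long (bond order 0.02), C2-O6 is 1.48 Å long (0.88).

Where does the transition state lie? The transition state comes at 41% of the stretch of the path in which the bonds change. The blind forecast that the transition state would be early does not hold: judged by how far the bond changes have come, the transition state is central.

And how high is this saddle point? The climb to it comes out as a barrier in electronic energy above the minimum at the reactant end of the path at B3LYP-D3(BJ)/def2-SVP in the gas phase that comes to 19.2 kcal/mol. Beside it stands a barrier in electronic energy above the minimum at the reactant end of the path at ωB97M-V/def2-TZVP//B3LYP-D3(BJ)/def2-SVP in the gas phase that comes to 22.4 kcal/mol. On the height, the blind forecast of 20.0 kcal/mol for the barrier in electronic energy above the minimum at the reactant end of the path at B3LYP-D3(BJ)/def2-SVP in the gas phase lies 0.8 kcal/mol over the calculated value and counts as a hit.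

Do the two bonds change together or one after the other? Begin at the saddle point itself. At the transition state, C4-S8 is less advanced than C2-O6. Next, take the midpoint of each change along the path. C2-O6 is half changed at 40% of the stretch of the path in which the bonds change, and C4-S8 is half changed at 56% of that stretch. The blind forecast that C2-O6 would change before C4-S8 along the path has the numbers leaning in its favour: they put C2-O6 ahead, though not by enough on every measure for a firm call.

Now go on towards the product end, and look once again at the same two atom pairs. 98% into the stretch of the path in which the bonds change, the electronic energy at B3LYP-D3(BJ)/def2-SVP in the gas phase stands at 5.8 kcal/mol above the minimum at the reactant end of the path; C4-S8 is 1.90 Å long (bond order 0.74), C2-O6 is 2.66 Å long (0.05).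

One question remains: how many stages does the path have? The blind forecast that the path would run in one stage holds: the path runs in one stage.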